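`C[C@H:2]1[CH:9]=[C:6](c2cccc([N+](=O)[O-])c2)[CH2:3][C:4](=O)[O:1]1`

A methyl group on C2 and a phenyl ring with a meta nitro group on C6: these are the substituents that stand at the reacting atoms of `C[C@H:2]1[CH:9]=[C:6](c2cccc([N+](=O)[O-])c2)[CH2:3][C:4](=O)[O:1]1>>C/[CH:2]=[CH:9]/[C:6](c1cccc([N+](=O)[O-])c1)=[CH2:3].O=[C:4]=[O:1]`.

The step drawn here, read from left to right, is a retro-hetero-Diels-Alder loss of carbon dioxide from a 3,6-dihydro-2-pyranone to a diene.

What does the reactant look like around those groups? In `C[C@H:2]1[CH:9]=[C:6](c2cccc([N+](=O)[O-])c2)[CH2:3][C:4](=O)[O:1]1` the ring has six atoms: O1, C2, C9, C6, C3 and C4. C2 carries the methyl group and one hydrogen, is bonded to O1 and C9, and is drawn as a stereocentre. C9 carries one hydrogen and is joined to C6 by the only carbon-carbon double bond of the ring. C6 holds the aryl group and is bonded to C3. C3 is a methylene group between C6 and C4. C4 is the carbonyl carbon of the ester group, and its single bond to O1 closes the ester link inside the ring.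

Which atoms leave, and which stay? The fragment that departs is `O=[C:4]=[O:1]`, made of C4, O1 and the carbonyl oxygen. The four carbons C2, C9, C6 and C3 remain as the chain of `[CH2:3]=[C:6](/[CH:9]=[CH:2]/C)c1cccc([N+](=O)[O-])c1`. In this diene C3 is a methylene end, C6 still holds the aryl group, C9 still holds its hydrogen, and C2 still holds the methyl group. The stereocentre at C2 is gone, and the double bond at C2 is drawn trans.

Which bonds break? There are two, and both are ring bonds of the reactant: C3-C4, which joins the methylene carbon to the carbonyl carbon, and C2-O1, which joins the methyl-bearing carbon to the ring oxygen. The step makes no bond between atoms that were unbonded in the reactant.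

What becomes of the bonds that remain? C3-C6 rises to a double bond. C9-C2 rises to a double bond. O1-C4 rises to a double bond. C6-C9 drops to a single bond. The aryl group thus stands on a carbon of the diene's interior, and the methyl group on a carbon at the far end of the chain from C3.

How far a bond has come means the share that it has made of its change in Wiberg bond order between the path's two ends; energies are electronic, at B3LYP-D3(BJ)/def2-SVP, in the gas phase, counted from the minimum at the reactant end of the path. The barrier comes to 32.0 kcal/mol, the reaction energy to +0.3 kcal/mol. The saddle point in numbers: C3-C4 1.70 Å (bond order 0.69) and C2-O1 2.25 Å (bond order 0.25).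

50%: so far, on the mean, the two breaking bonds have come at the saddle point; over 409 steps of the class, computed alike, the median is 53%, and the middle eight tenths run from 50% to 56%: this step lies at the lower edge of that span, within a point of its end. Halved at the median of their reaction energies, -0.4 kcal/mol, these steps show a median of 53% at the saddle points of the half with the lower reaction energies and of 54% in the other half: within a point of each other: in this class the two halves do not part; this step is of the half with the higher reaction energies. Its class beside two others computed alike, in the order of their median reaction energies; each gives that median and the median of how far the bonds have come at the saddle points: a 1,3-dipolar cycloaddition of an azomethine imine to an alkyne, 57 steps: -58.7 kcal/mol, 24%; a [3,3]-sigmatropic rearrangement of an allylic cyanate or thiocyanate to an isocyanate or isothiocyanate, 162 steps: -29.8 kcal/mol, 38%; this step's class, 409 steps: -0.4 kcal/mol, 53%.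

Of every 100 steps of this step's class 0 have the bond in C3-C4's place further along at the saddle point, 100 the one in C2-O1's place, and in 0 the two are level or no call can be made; in this step C2-O1 is the further along. Eight of ten or more of the steps of this step's class keep within 3 points of its median; allow for as much on a next step of the class.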